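Question: for the step `COC(=O)[CH2:1][C:2](C)(C)[N+:3](C)(C)[O-:9]>>COC(=O)[CH:1]=[C:2](C)C.C[N:3](C)[OH:9]`, how high is the barrier, how long are the changing bonds at the transition state, and where on the path does that transition state lie?

The forecaster could see the structures, the bonds that change, the level and the medium; it could see no number of the calculation. The drawing offers the following. C1 carries the ester group, H1 and a second hydrogen, and it is joined to C2. C2 carries two methyl groups and N3. N3 carries two methyl groups and O9, with a formal positive charge on N3 and a formal negative charge on O9. On the right of the arrow stand two neutral molecules, the unsaturated ester `COC(=O)[CH:1]=[C:2](C)C` and the hydroxylamine `C[N:3](C)[OH:9]`. H1-O9 forms, H1-C1 and C2-N3 break, and C1-C2 rises to a double bond.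

The step drawn here, read from left to right, is a Cope elimination.

The forecaster pictured O9 reaching back to take H1 from C1 during the cleavage of C2-N3, all in one cyclic motion. It reasoned that the ester group on C1 should make H1 noticeably acidic. The forecaster expected the new double bond to be conjugated with the carbonyl, and that should lower the barrier relative to an unactivated alkyl case. The two methyl groups on C2 should let that carbon accept partial cationic or radical character and so ease the cleavage. The forecaster reasoned that a bent transfer of the hydrogen would still cost energy. It judged the barrier by weighing these opposing effects against each other. The forecaster expected C2-N3 to be clearly stretched beyond a normal length at the transition state. It expected H1-C1 to be elongated as well, with H1 roughly midway between C1 and O9. The forecaster concluded that this balance of partial bond making and breaking should place the transition state in the central region.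

Now for the answer itself, beginning with the energy. What follows is electronic energy at ωB97M-V/def2-TZVP on geometries from B3LYP-D3(BJ)/def2-SVP in the gas phase, with each barrier counted from the reactant at its lowest located minimum, wherever nothing else is named. The calculation gives the step a barrier of 14.8 kcal/mol at ωB97M-V/def2-TZVP//B3LYP-D3(BJ)/def2-SVP in the gas phase, in electronic energy, above the reactant at its lowest located minimum. The blind forecast of 25.0 kcal/mol for the barrier in electronic energy above the reactant at its lowest located minimum at ωB97M-V/def2-TZVP//B3LYP-D3(BJ)/def2-SVP in the gas phase proved 10.2 kcal/mol too high. For the overall balance of the step, the two sides of the arrow differ by a 2.5 kcal/mol reaction energy at ωB97M-V/def2-TZVP//B3LYP-D3(BJ)/def2-SVP in the gas phase, in electronic energy, between the separate, relaxed molecules of the two sides.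

The geometry of the saddle point comes next, one bond at a time. For the carbon-hydrogen bond that breaks, the path goes from H1-C1 measuring 1.11 Å at the reactant end of the path to H1-C1 measuring 1.40 Å at the transition state. The forecast of 1.38 Å for H1-C1 proved 0.02 Å too short, which counts as a hit. The carbon-nitrogen bond starts as C2-N3 measuring 1.61 Å at the reactant end of the path and reaches C2-N3 measuring 1.81 Å at the transition state. The forecast of 2.02 Å for C2-N3 proved 0.21 Å too long. The new oxygen-hydrogen bond appears as H1-O9 measuring 1.22 Å and ends as H1-O9 measuring 0.97 Å at the product end of the path.

The motion across the saddle point is the next thing to settle. The optimised structure has a single imaginary frequency of 1213i cm-1. Of the stretching of the three forming and breaking bonds in the imaginary mode, H1-C1 makes up 52%. Of the stretching of the three forming and breaking bonds in the imaginary mode, H1-O9 makes up 48%. Of the stretching of the three forming and breaking bonds in the imaginary mode, C2-N3 makes up 0%.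

What remains is the electronic side of the saddle point. By bond order is meant the Wiberg bond order in the IAO basis, by charge the IAO charge, at B3LYP-D3(BJ)/def2-SVP. The structure has H1-O9 with a bond order of 0.45 at the transition state and C1-C2 with a bond order of 1.12. The bond order of C2-N3 at the transition state, 0.62, is larger than that of H1-C1, 0.42. The oxygen carries -0.69 e on O9 at the reactant end of the path and then -0.52 e on O9 at the transition state. The carbon that gives up the hydrogen carries -0.32 e on C1 at the reactant end of the path and then -0.41 e on C1 at the transition state.

The last question is the course of the path and the place of the saddle point on it. The path has a single stage. Along the path H1-C1 and H1-O9 change together, and along the path C2-N3 lags behind H1-C1. H1-C1 stands at 52% of its change in bond order at the transition state, and H1-O9 stands at 50% of its change in bond order. C2-N3 stands at 25% of its change in bond order. The three forming and breaking bonds have made 42% of their change in bond order on average, with a synchronicity of 0.79 at the transition state. The blind forecast that the transition state would be central holds: the saddle point is central.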